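Note to self, straight off the drawing: in `CC(=O)[N-:4][N+:1](C)=[CH2:3].Fc1ccc([C:8]#[CH:6])cc1>>CC(=O)[N:4]1[N:1](C)[CH2:3][C:8](c2ccc(F)cc2)=[CH:6]1` the left-hand molecule has an acetyl group on N4 and a methyl group on N1, and C3 is a methylene end with two hydrogens. The partner is a terminal alkyne: C6 carries one hydrogen, and C8 carries a phenyl ring with a fluorine para to the alkyne.

As drawn, from left to right, this step is a 1,3-dipolar cycloaddition of an azomethine imine to an alkyne.

In `[CH2:3]=[N+:1](C)[N-:4]C(C)=O` the three-atom chain runs N4, N1, C3. N4 has the formal negative charge, N1 has the formal positive charge, and N1 is double-bonded to C3. `[CH:6]#[C:8]c1ccc(F)cc1` brings the two alkyne carbons, C8 and C6, joined by the triple bond. Two bonds form. C3-C8 is the new bond from the methylene end to the alkyne carbon that bears the aryl group. N4-C6 is the new bond from the acetyl-bearing nitrogen to the alkyne carbon that bears the hydrogen. C3-N1 drops to a single bond. C8-C6, a triple bond in the alkyne, is a double bond in `CC(=O)[N:4]1[CH:6]=[C:8](c2ccc(F)cc2)[CH2:3][N:1]1C`. That product carries no formal charge on N4 or N1. Its ring has five members: N4, N1, C3, C8 and C6.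

All barriers rest on electronic energies from B3LYP-D3(BJ)/def2-SVP; no structure was relaxed in a solvent model: each such model acts on the gas-phase geometries as they are; as its zero a barrier has the separated molecules. From a conductor-like polarizable continuum model of acetonitrile to the SMD (solvation model based on density) continuum model of acetonitrile this step's barrier goes from 11.1 kcal/mol to 10.3 kcal/mol; that makes a shift of -0.8 kcal/mol. With 207 steps of this class counted, the shifts centre on a median of -0.7 kcal/mol, with eight of ten inside -1.3 kcal/mol to -0.3 kcal/mol; this step, itself counted, lies within that span. Should a further step of the class come up, take 0.7 kcal/mol off its barrier in the conductor-like model of acetonitrile to estimate the one in the SMD model of acetonitrile, plus or minus 0.6 kcal/mol (so far does the span reach from its median); the margin is as wide as the shift scatters in the class and says nothing of a model's accuracy; more than half of the median shift is margin here (0.6 kcal/mol of 0.7 kcal/mol): the direction carries to a further step, the size much less so. Taking this step as the case, 11.1 kcal/mol less 0.7 kcal/mol is 10.4 kcal/mol, while the SMD model of acetonitrile gives 10.3 kcal/mol; the gap, 0.1 kcal/mol, lies inside the margin; with nothing taken off the gap would be 0.8 kcal/mol.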